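Bonds to deal with in `CCOC[CH2:4][N+:2]#[C-:7]>>CCOC[CH2:4][C:7]#[N:2]`: C4-C7 has to form and C4-N2 has to break. The step drawn here, read from left to right, is a rearrangement of an isocyanide to a nitrile.

Reading the reactant from the far end of the chain: an ethyl group sits on the ether oxygen. On the other side of that oxygen comes a methylene, then a second methylene, C4, and C4 is the carbon that carries the reacting group. That group is a two-atom unit. N2 is bonded to C4, and C7 stands at the terminus, joined to N2 by a triple bond and to nothing else. As drawn, N2 carries a formal positive charge and C7 a formal negative charge, and the molecule as a whole is neutral. C4 bears two hydrogens, its neighbouring methylene and N2.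

Note to self: the reacting atoms are just these three, C4, N2 and C7. The ethyl group, the ether oxygen and the methylene next to that oxygen have the same bonds on both sides of the arrow, and the two hydrogens on C4 stay where they are. One bond forms and one breaks. The triple bond between N2 and C7 is drawn on both sides. One molecule goes in and one comes out, with the same atoms, and both drawn molecules are open chains.

New in the product: C4 bears C7 in place of N2. C7 now stands between C4 and N2, N2 is the terminal atom with a single neighbour, and neither carries a formal charge.

Electronic energies in the gas phase, barriers from the reactant at its lowest located minimum; both levels on geometries from B3LYP-D3(BJ)/def2-SVP. From B3LYP-D3(BJ)/def2-SVP to B3LYP-D3(BJ)/def2-TZVP this step's barrier goes from 44.6 kcal/mol to 41.6 kcal/mol: by -3.0 kcal/mol. The 192 steps of its class computed alike show -2.8 kcal/mol in the median for that change, eight of ten between -3.4 kcal/mol and -2.5 kcal/mol: this step lies inside that span. A next step of this class computed alike: its barrier at B3LYP-D3(BJ)/def2-SVP plus the class's median, give or take 0.6 kcal/mol, is what to expect at B3LYP-D3(BJ)/def2-TZVP: it held in eight of ten or more of these steps. Held against this step: the sum, 41.8 kcal/mol, lies 0.2 kcal/mol from the barrier at B3LYP-D3(BJ)/def2-TZVP, 41.6 kcal/mol: inside the allowance.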